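`[NH2:10]/[CH:3]=[N:1]\[CH2:7][OH:5]`

Two bonds have to break, C7-H7 and N10-H10, and one new bond has to form, H10-H7. That is the whole trade in `[NH2:10]/[CH:3]=[N:1]\[CH2:7][OH:5]>>[H]/[N:10]=[CH:3]/[N:1]=[CH:7]\[OH:5].[H][H]`: the starting material `[NH2:10]/[CH:3]=[N:1]\[CH2:7][OH:5]` gives up one hydrogen from its carbon C7 and one from its terminal nitrogen N10, and the two leave joined to each other as `[H][H]`.

The chain left over has to rearrange its double bonds. As drawn, C7-N1 rises to a double bond, C3-N1 drops to a single bond, and N10-C3 rises to a double bond. The hydroxyl oxygen O5 stays on C7 throughout and ends up on the new double bond of `[H]/N=C/N=C\O`.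

To bring H7 and H10 within reach of each other the chain must curl round. At the saddle point six of the seven named atoms form a ring, and one bond that changes only in its computed order, C7-O5, lies outside that ring.

The saddle point and the minima on both sides of it were optimised at B3LYP-D3(BJ)/def2-SVP, and every other level was applied as a single point on those structures. For a chemist reading a barrier in a paper, two questions are open. How high is the climb for this loss of hydrogen? And by how much does the number differ when another level is put on the same structures?

A word on bookkeeping comes before any energy: barriers are counted from the minimum at the reactant end of the path; unless something else is named they are given in electronic energy, in the gas phase, at B3LYP-D3(BJ)/def2-SVP.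

For the climb itself, keeping the structures of the saddle point and of the minima on both sides as B3LYP-D3(BJ)/def2-SVP gave them, the barrier in electronic energy above the minimum at the reactant end of the path in the gas phase is 45.0 kcal/mol at B3LYP-D3(BJ)/def2-SVP, 46.5 kcal/mol at B3LYP/def2-SVP, 53.0 kcal/mol at M06-2X/def2-TZVP and 51.8 kcal/mol at ωB97M-V/def2-TZVP.

The reaction energies get the same treatment. At the level of the geometry the calculation finds a reaction energy in electronic energy between the minima at the two ends of the path at B3LYP-D3(BJ)/def2-SVP in the gas phase that comes to 9.8 kcal/mol. The next level yields a reaction energy in electronic energy between the minima at the two ends of the path at B3LYP/def2-SVP//B3LYP-D3(BJ)/def2-SVP in the gas phase that comes to 9.6 kcal/mol. Then comes a reaction energy in electronic energy between the minima at the two ends of the path at M06-2X/def2-TZVP//B3LYP-D3(BJ)/def2-SVP in the gas phase that comes to 15.5 kcal/mol. The last level in the set returns a reaction energy in electronic energy between the minima at the two ends of the path at ωB97M-V/def2-TZVP//B3LYP-D3(BJ)/def2-SVP in the gas phase that comes to 14.9 kcal/mol.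

Now the shifts in the barrier against the level of the geometry, taken in that same order of levels. To begin, going from B3LYP-D3(BJ)/def2-SVP to B3LYP/def2-SVP//B3LYP-D3(BJ)/def2-SVP, in electronic energy in the gas phase, raises the barrier, counted from the minimum at the reactant end of the path, by 1.5 kcal/mol. Next, going from B3LYP-D3(BJ)/def2-SVP to M06-2X/def2-TZVP//B3LYP-D3(BJ)/def2-SVP, in electronic energy in the gas phase, raises the barrier, counted from the minimum at the reactant end of the path, by 8.1 kcal/mol. Finally, going from B3LYP-D3(BJ)/def2-SVP to ωB97M-V/def2-TZVP//B3LYP-D3(BJ)/def2-SVP, in electronic energy in the gas phase, raises the barrier, counted from the minimum at the reactant end of the path, by 6.8 kcal/mol.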